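What is the barrier of the step `C[CH3:1].[H]/[N:6]=[N+:5](\[C@@H](C)N)[C-:2]=C>>C=[C:2]([N:5](C(C)N)[NH2:6])[CH2:1]C`, how long are its changing bonds at the saddle point, and what does that saddle point look like?

Seeing the structures, the forecaster reasoned that a single transition state would carry a carbon-hydrogen bond of the alkane across the two ends of a dipole. Partner A is `[H]/[N:6]=[N+:5](/[C-:2]=C)[C@@H](C)N`, which bears C2, N5 and N6, and partner B is `C[CH3:1]`, which bears C1 and H1. As drawn, N5 bears the formal positive charge and C2 the formal negative one, while N6 already carries one hydrogen. C1-C2 and N6-H1 form, C1-H1 breaks, and N5-N6 drops to a single bond. C2 keeps its double bond to the terminal methylene carbon.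

The forecaster reasoned that partner B would be the worst possible partner for such a process, since its carbon-hydrogen bond would be strong and nonpolar. It reasoned that partner B would offer no pi system to support C1 and no low-lying orbital to accept electrons from C2. The forecaster thought that C2 would be reasonably nucleophilic, but that this would do nothing to cheapen the breaking of that bond. The forecaster expected the step to release energy overall, yet it expected the orbital mismatch to force a tight geometry. From these points the forecaster guessed a figure for the barrier. The forecaster pictured H1 roughly midway between C1 and N6. It guessed a length for C1-H1 and for N6-H1 from that picture. The forecaster concluded that bond breaking and bond making would be balanced at the saddle point, and that the transition state would be central.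

Now the height of the barrier. What follows is electronic energy at ωB97M-V/def2-TZVP on geometries from B3LYP-D3(BJ)/def2-SVP in the gas phase wherever nothing else is named, with each barrier counted from the separated molecules. The method used for the geometries gives a 25.8 kcal/mol barrier in electronic energy above the separated molecules at B3LYP-D3(BJ)/def2-SVP in the gas phase. The final figure is a 28.1 kcal/mol barrier in electronic energy above the separated molecules at ωB97M-V/def2-TZVP//B3LYP-D3(BJ)/def2-SVP in the gas phase. The blind forecast of 42.0 kcal/mol for the barrier in electronic energy above the separated molecules at ωB97M-V/def2-TZVP//B3LYP-D3(BJ)/def2-SVP in the gas phase was 13.9 kcal/mol too high.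

Reaching the saddle point means reshaping both partners. On that bill, the electronic distortion energy of partner A at B3LYP-D3(BJ)/def2-SVP in the gas phase, 16.2 kcal/mol, is smaller than that of partner B, 29.4 kcal/mol. Set beside it stands an electronic interaction energy of -19.7 kcal/mol between the two distorted partners at the transition state at B3LYP-D3(BJ)/def2-SVP in the gas phase. Next come the frontier orbitals of the separated molecules. The calculation places the HOMO of partner A at -5.3 eV at B3LYP-D3(BJ)/def2-SVP and the LUMO of partner B at 1.7 eV at B3LYP-D3(BJ)/def2-SVP. The gap from the HOMO of partner A to the LUMO of partner B at B3LYP-D3(BJ)/def2-SVP, 7.0 eV, is smaller than the gap from the HOMO of partner B to the LUMO of partner A at B3LYP-D3(BJ)/def2-SVP, 8.3 eV.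

The geometry is the next question. At the saddle point C1, C2, N5, N6 and H1 form a ring of five atoms. The bond that breaks shows C1-H1 measuring 1.10 Å at the reactant end of the path and C1-H1 measuring 1.38 Å at the transition state. The forecast of 1.38 Å for C1-H1 was exactly right, which counts as a hit. The new bond to the hydrogen shows N6-H1 measuring 1.02 Å at the product end of the path and N6-H1 measuring 1.31 Å at the transition state. The forecast of 1.32 Å for N6-H1 was 0.01 Å too long, which counts as a hit. The new carbon-carbon bond has C1-C2 measuring 1.51 Å at the product end of the path and C1-C2 measuring 2.33 Å at the transition state.

Lengths give one view of the ring, and bond orders give another. By bond order is meant the Wiberg bond order in the IAO basis, by charge the IAO charge, at B3LYP-D3(BJ)/def2-SVP. The forming and breaking bonds carry a C1-C2 bond order of 0.31 at the transition state, an N6-H1 bond order of 0.46 and a C1-H1 bond order of 0.46. The remaining ring bonds, both within partner A, carry an N5-C2 bond order of 1.39 and an N5-N6 bond order of 1.13. For the migrating hydrogen the charges are a charge of 0.11 e on H1 at the reactant end of the path and a charge of 0.19 e on H1 at the transition state. For the carbon that receives the new bond they are a charge of -0.09 e on C2 at the reactant end of the path and a charge of 0.07 e on C2 at the transition state.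

Progress along each bond comes next. C1-C2 has covered 31% of the way to its product bond order. N6-H1 has covered 51% of the way to its product bond order. C1-H1 has covered 52% of the way to its product bond order. The three forming and breaking bonds have made 45% of their change in bond order on average, and the calculation assigns a synchronicity of 0.85 at the transition state. Along the path the bonds change in one stage. The last question is the position of the saddle point on the path. The blind forecast that the transition state would be central holds: the transition state is central.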